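I start at the reactant end of the path, where every bond stands as drawn. The reaction is `CCO[C:2]1=[CH:5][CH:1]=[CH:8][C@@:7]1(C)[C:6](=O)OC>>CCO[C@:2]1([C:6](=O)OC)[CH:5]=[CH:1][CH:8]=[C:7]1C`. I read the left side atom by atom. The ring has five carbons. It runs C2, C5, C1, C8, C7 and back to C2. C2 carries the ethoxy group through its oxygen. C7 carries two groups outside the ring: a methyl group and the ester group, bonded through its carbonyl carbon C6. The ring double bonds on this side are C2-C5 and C1-C8.

Now the right side. The ring is still there, with the same carbons. C2 holds the ethoxy group and also C6. C7 holds the methyl group alone outside the ring. C2 and C7 are ring neighbours, so the ester group has moved by one ring position. I write down the bond changes. C6-C2 forms. C6-C7 breaks. C7-C8 rises to a double bond. C5-C1 rises to a double bond. C2-C5 drops to a single bond. C1-C8 drops to a single bond. That settles the drawing. As drawn, from left to right, this step is a [1,5]-sigmatropic shift of an acyl group around a cyclopentadiene ring.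

C6 is the atom I follow along the path. Its two contacts to the ring are C6-C7 and C6-C2. I keep those labels in front of me. To talk about heights and bonds, I fix my terms. What follows is electronic energy at B3LYP-D3(BJ)/def2-SVP in the gas phase wherever nothing else is named, with each barrier counted from the minimum at the reactant end of the path. Bond orders are Wiberg bond orders in the IAO basis. The path runs in one stage.

I go to the stretch where the bonds change and look at C6-C7 and C6-C2 there. 25% into the stretch of the path in which the bonds change, the electronic energy at B3LYP-D3(BJ)/def2-SVP in the gas phase stands at 19.5 kcal/mol above the minimum at the reactant end of the path; C6-C2 is 2.15 Å long (bond order 0.10), C6-C7 is 1.68 Å long (0.78).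

Where does the transition state lie? The transition state lies at 55% of the stretch of the path in which the bonds change. How high does it stand? The climb comes out as a barrier of 33.7 kcal/mol in electronic energy above the minimum at the reactant end of the path at B3LYP-D3(BJ)/def2-SVP in the gas phase. Beside it stands a barrier of 36.1 kcal/mol in electronic energy above the minimum at the reactant end of the path at ωB97M-V/def2-TZVP//B3LYP-D3(BJ)/def2-SVP in the gas phase. How far have C6-C7 and C6-C2 changed at that saddle point? The two forming and breaking bonds have made 53% of their change in bond order at the transition state, on average: by that measure (under 40% early, over 60% late) it is central; where it lies on the way, in per cent of the stretch, is another measure.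

I move on along the path and return to C6 with its two contacts, C6-C2 and C6-C7. 75% into the stretch of the path in which the bonds change, the electronic energy at B3LYP-D3(BJ)/def2-SVP in the gas phase stands at 26.2 kcal/mol above the minimum at the reactant end of the path; C6-C2 is 1.73 Å long (bond order 0.70), C6-C7 is 2.13 Å long (0.13). The point at 75% of that stretch is not the path's end: its energy stands 16.2 kcal/mol above the minimum at the product end of the path. The step carries a 10.0 kcal/mol reaction energy in electronic energy between the minima at the two ends of the path at B3LYP-D3(BJ)/def2-SVP in the gas phase.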